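Look at the step as drawn, class: `CC1(C)[C@@H]2CC[C@]1(/C(C2)=N/CC[N:9](CC)CC)C.[CH2:6]([Br:2])C=C>>C=C[CH2:6][N+:9](CC/N=C1\C[C@H]2CC[C@]1(C)C2(C)C)(CC)CC.[Br-:2]`. On N9 you find two ethyl groups and a two-carbon chain, and that chain runs to a second nitrogen, which is double-bonded into a bridged ring frame. On C6 you find Br2 and a vinyl group, and C6 itself carries two hydrogens. The change drawn is a halide displacement at carbon by a tertiary amine.

Which bonds have to change? N9-C6 forms and C6-Br2 breaks. In the product N9 bears four carbons and a formal positive charge, and Br2 stands alone as bromide.

So what is open? How far apart are N9 and C6 at the saddle point, and how much of C6-Br2 remains there? Which molecule gives electrons? And what is the barrier?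

Take the reactant side. There you have C6-Br2 measuring 1.96 Å at the path's start. Now the saddle point. The optimised structure has 2.05 Å for N9-C6 and 2.52 Å for C6-Br2 in the transition structure. For comparison, the product side gives you N9-C6 measuring 1.52 Å in the path's last minimum.

How much bonding do those two distances carry? Bond orders (Wiberg) and charges were taken from GFN2-xTB. At the saddle point you read a bond order of 0.32 for N9-C6 in the transition structure, beside a bond order of 0.48 for C6-Br2.

Which of the two molecules gives electrons, and which takes them up? The substrate has given up charge at the transition state, and the allyl bromide has taken up charge at the transition state.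

And the height of the barrier? Gas-phase electronic energy is meant, counted from the separate molecules, save where noted. Behind both energies and geometries stands a neural network potential named OrbMol v2. For this step, the computation yields an 18.2 kcal/mol barrier. The path started from one starting conformer. The potential stands in for ωB97M-V in def2-TZVPD.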